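The bonds to be made and broken stand in the reaction as drawn, `[H]/[N:4]=[CH:9]/[CH:7]1C[CH:1]1[CH2:6]C>>C/[CH:6]=[CH:1]\C/[CH:7]=[CH:9]/[NH2:4]`: N4-H6 forms, while C6-H6 and C7-C1 break. What is called its class here: steps of two public data sets, computed anew, whose bonds form, break and change in order between the same elements and in the same pattern as this one's.

The reactant, `[H]/[N:4]=[CH:9]/[CH:7]1C[CH:1]1[CH2:6]C`, is a cyclopropane that carries an imine side chain on one ring carbon and an ethyl group on the neighbouring one. The ring consists of C7, C1 and an unlabelled methylene carbon, and C7-C1 is the ring bond that breaks. C7 bears one hydrogen and the imine carbon C9. C9 bears one hydrogen and is double-bonded to N4, and N4 bears one hydrogen of its own. C1 bears one hydrogen and the ethyl group, whose methylene carbon is C6. C6 carries two hydrogens, one of them H6, and a methyl group. Neither the methyl group nor the ring methylene has a bond that forms or breaks, and neither molecule has a formal charge.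

The atoms that react make up a chain running N4, C9, C7, C1, C6, with H6 on C6. H6 ends up on N4, at the other end of this chain. At the saddle point these atoms form a ring of six: N4, C9, C7, C1, C6 and H6.

The product, `C/[CH:6]=[CH:1]\C/[CH:7]=[CH:9]/[NH2:4]`, is an open-chain enamine with no ring. N4 now bears two hydrogens, and N4-C9 drops to a single bond. C9-C7 rises to a double bond, and C1-C6 rises to a double bond. As drawn, C9-C7 is trans and C1-C6 is cis. The former ring methylene now links C1 and C7.

Counted from the minimum at the reactant end of the path: electronic energies, gas phase, geometries from B3LYP-D3(BJ)/def2-SVP throughout. The barrier of this step: 46.4 kcal/mol at B3LYP/def2-SVP; 44.6 kcal/mol at B3LYP-D3(BJ)/def2-SVP; the move, -1.8 kcal/mol. That move has a median of -0.8 kcal/mol in its class (41 steps computed alike) and runs from -1.3 kcal/mol to -0.3 kcal/mol in eight of ten: this step lies under the lower end of that span. What to allow for on a next step of this class computed alike: 0.5 kcal/mol around the barrier at B3LYP/def2-SVP with the class's median added, as in eight of ten or more of these steps. For this step the sum did not come within the allowance: 45.6 kcal/mol, 1.0 kcal/mol from its barrier at B3LYP-D3(BJ)/def2-SVP; taken as it is, the barrier at B3LYP/def2-SVP misses that at B3LYP-D3(BJ)/def2-SVP by 1.8 kcal/mol; this step is one of the 41 steps counted.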